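`Fc1ccccc1[C:10]1=[CH:7][CH2:3][CH:11]=[CH:9][CH2:8]1`

What sits on and beside the reacting atoms? The six-membered carbon ring carries a fluorophenyl group on C10, with the fluorine on the carbon beside the point of attachment. That group stands on a ring neighbour of the methylene carbon C8. The other methylene carbon, C3, has two ring carbons and two hydrogens as its neighbours. The reaction as drawn is `Fc1ccccc1[C:10]1=[CH:7][CH2:3][CH:11]=[CH:9][CH2:8]1>>Fc1ccccc1-[c:10]1[cH:7][cH:3][cH:11][cH:9][cH:8]1.[H][H]`.

As drawn, from left to right, this step is a loss of dihydrogen from a cyclohexa-1,4-diene to an arene.

How is the ring of the reactant built? Its labelled form is `Fc1ccccc1[C:10]1=[CH:7][CH2:3][CH:11]=[CH:9][CH2:8]1`. Going round, the ring runs C10, C7, C3, C11, C9, C8 and back to C10. It holds two double bonds, C7-C10 and C9-C11. C3 stands between C7 and C11, and C8 stands between C9 and C10, which puts the two methylene carbons three ring bonds apart by either route. C7, C9 and C11 each bear one hydrogen, and C10 bears none.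

Which bonds to hydrogen change? Of the two hydrogens on C3, the one that leaves is called H3; of the two on C8, the one that leaves is called H8. The H3-C3 and C8-H8 bonds break and the H3-H8 bond forms, which gives dihydrogen, `[H][H]`.

What happens to the ring bonds? C3-C7, C3-C11, C10-C8 and C8-C9 gain double-bond character. C7-C10 and C9-C11 lose double-bond character.

What is new in the organic product? `Fc1ccccc1-[c:10]1[cH:7][cH:3][cH:11][cH:9][cH:8]1` has a new benzene ring with the fluorophenyl group on C10, and C8 and C3 now bear one hydrogen each.

The geometries come from B3LYP-D3(BJ)/def2-SVP; the barriers, electronic energies in the gas phase, count from the reactant at its lowest located minimum. This step's barrier reads 45.9 kcal/mol at B3LYP-D3(BJ)/def2-SVP and 49.6 kcal/mol at ωB97M-V/def2-TZVP, a move by +3.7 kcal/mol. In its class, 73 steps computed alike, the same change comes to +3.6 kcal/mol in the median and to between +3.2 kcal/mol and +4.0 kcal/mol in eight of ten: this step lies inside that span. A next step of this class computed alike: its barrier at B3LYP-D3(BJ)/def2-SVP plus the class's median, give or take 0.4 kcal/mol, is what to expect at ωB97M-V/def2-TZVP: it held in eight of ten or more of these steps. For this step too the sum came within the allowance: 49.5 kcal/mol, 0.1 kcal/mol from its barrier at ωB97M-V/def2-TZVP.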